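`C[N+:4](=[CH2:9])[N-:5]C(=O)C(F)(F)F.Clc1ccc([C:6]#[CH:8])cc1>>C[N:4]1[CH2:9][CH:8]=[C:6](c2ccc(Cl)cc2)[N:5]1C(=O)C(F)(F)F`

`COC(=O)[N-:5][N+:4](C)=[CH2:9].Clc1ccc([C:6]#[CH:8])cc1>>COC(=O)[N:5]1[N:4](C)[CH2:9][CH:8]=[C:6]1c1ccc(Cl)cc1`

Taken from left to right as drawn, each of the two reactions is a 1,3-dipolar cycloaddition of an azomethine imine to an alkyne.

One group is all that separates the two structures: the trifluoromethyl member has a trifluoromethyl group on its carbonyl carbon, and the methoxy member has a methoxy group there. On the left-hand side of each reaction stand two separate molecules. One is the azomethine imine, a chain in which N4 carries a methyl group and a positive charge and is double-bonded to the methylene carbon C9, while N5 next to it carries a negative charge and the carbonyl group. The other, shared by both reactions, is an alkyne with a terminal C8, which bears hydrogen, and C6, which bears a chlorophenyl ring. On the right-hand side of each reaction stands one molecule with a five-membered ring. This ring runs from N4 through C9, C8, C6 and N5 back to N4, and the molecule carries no formal charges. Two bonds form, C9-C8 and N5-C6, and the left-hand side has neither of them. No bond is lost outright: C9-N4 drops to a single bond, and C8-C6 drops from triple to double. The carbonyl carbon stands next to N5 on both sides, and the changed group sits on that carbon, one atom removed from N5.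

Structures are not part of the comparison: reactants and products are the gas-phase ones in both media; lower means more negative or less positive, and a lower member is named only where the two differ by more than 1.0 kcal/mol; only the medium changes; the reaction energies stay electronic and at B3LYP-D3(BJ)/def2-SVP; either member's reaction energy is a difference between the separate, relaxed molecules of the two sides: right-hand side less left-hand side. For the reaction energy in the gas phase the calculation returns -59.7 kcal/mol for the trifluoromethyl member and -62.2 kcal/mol for the methoxy member, so that the methoxy member lies 2.5 kcal/mol lower. The reaction energies in a conductor-like polarizable continuum model of toluene are -56.6 kcal/mol (the trifluoromethyl member) and -59.7 kcal/mol (the methoxy member), so that the methoxy member lies 3.1 kcal/mol lower. Subtracting the trifluoromethyl member's reaction energy from the methoxy member's gives the energy of a formal exchange: the methoxy member's reaction forwards, the trifluoromethyl member's backwards. From the gas phase to the conductor-like model of toluene, +3.1 kcal/mol is the shift of the trifluoromethyl member's reaction energy and +2.5 kcal/mol that of the methoxy member's; the difference was -2.5 kcal/mol and becomes -3.1 kcal/mol: a change of 0.6 kcal/mol. Within the class (263 counted pairs from 257 reactions), this change of medium shifts a reaction energy by 3.1 kcal/mol and the difference within a pair by 0.3 kcal/mol, median sizes; in eight pairs out of ten the difference changes by at most 0.7 kcal/mol; for the 197 pairs that can be ranked in the gas phase, the ranking in the conductor-like model of toluene is the same in 191, reversed in none and too close to call in 6; the pairs counted for the class include this pair. For one more pair from the class, no correction is applied: the difference in the gas phase is taken over in the conductor-like model of toluene, and eight times out of ten that misses by 0.7 kcal/mol or less; the ranking is kept in 191 of 197 ranked pairs; for a single reaction energy the median shift is 3.1 kcal/mol: at least twice a difference's 0.3 kcal/mol; the accuracy of the continuum model is not what these counts test. This pair's own difference changes by 0.6 kcal/mol between the two settings, within the rule's 0.7 kcal/mol; the methoxy member stays the lower member, in the gas phase and in the conductor-like model of toluene.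

How often such an estimate holds was counted on some computed cases of the class; for further cases it may hold less often.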